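`O=[c:3]1[o:9][c:5](-c2ccccn2)[n:4][s:8]1`

Question: trace the step below from its reactant end to its product end and state its barrier.

Answer: no bond forms in this step, and two break, C5-O9 and S8-C3. The step as drawn is `O=[c:3]1[o:9][c:5](-c2ccccn2)[n:4][s:8]1>>O=[C:3]=[O:9].c1ccc([C:5]#[N+:4][S-:8])nc1`. As drawn, from left to right, this step is a loss of carbon dioxide from a 1,3,4-oxathiazol-2-one to a nitrile sulfide.

The reactant has a five-membered ring and carries a pyridine ring on one of its carbons. Going round the ring, C3 is joined to O9 and S8 and bears the exocyclic oxygen, C5 is joined to O9 and N4 and bears the pyridine ring, and N4 is joined to S8. Breaking C5-O9 and S8-C3 cuts the ring into two fragments. One holds C3, O9 and the exocyclic oxygen, and it is carbon dioxide. The other is a chain of C5, N4 and S8 with the pyridine ring on C5. C3-O9 rises to a double bond. C5-N4 is drawn as a triple bond on the product side, where N4 carries a formal positive charge and S8 a formal negative one.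

To follow the path in numbers, note that the level is B3LYP-D3(BJ)/def2-SVP in the gas phase and the energies are given in electronic energy, unless something else is named; a barrier is counted from the minimum at the reactant end of the path. Bond changes come with numbers as well: the bond orders are of Wiberg's kind, in the IAO basis and the charges are IAO charges.

The two ring bonds to look at are C5-O9 and S8-C3. 1% into the stretch of the path in which the bonds change, the electronic energy at B3LYP-D3(BJ)/def2-SVP in the gas phase stands at 5.1 kcal/mol above the minimum at the reactant end of the path; C5-O9 is 1.45 Å long (bond order 0.96), S8-C3 is 1.84 Å long (0.98).

Do C5-O9 and S8-C3 break together, or one after the other? Along the path S8-C3 lags behind C5-O9. Along the path the bonds change in one stage.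

At what point does each of the two bonds reach half of its change? C5-O9 reaches half of its change at 32% of the stretch of the path in which the bonds change, and S8-C3 reaches half of its change at 48% of that stretch.

Where does the transition state lie? The transition state lies at 47% of that stretch. Judged by how far the bond changes have come, the transition state is late.

How far have C5-O9 and S8-C3 come at that saddle point? 47% into the stretch of the path in which the bonds change, the electronic energy at B3LYP-D3(BJ)/def2-SVP in the gas phase stands at 33.0 kcal/mol above the minimum at the reactant end of the path; C5-O9 is 2.04 Å long (bond order 0.28), S8-C3 is 2.19 Å long (0.53). At the transition state, S8-C3 is less advanced than C5-O9.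

How high is the barrier of the step? The calculation finds a barrier in electronic energy above the minimum at the reactant end of the path at B3LYP-D3(BJ)/def2-SVP in the gas phase that comes to 33.0 kcal/mol. Beside it stands a barrier in electronic energy above the minimum at the reactant end of the path at ωB97M-V/def2-TZVP//B3LYP-D3(BJ)/def2-SVP in the gas phase that comes to 40.8 kcal/mol.

On the product side of the transition state, the bonds to look at are again C5-O9 and S8-C3. 98% into the stretch of the path in which the bonds change, the electronic energy at B3LYP-D3(BJ)/def2-SVP in the gas phase stands at 17.8 kcal/mol above the minimum at the reactant end of the path; C5-O9 is 2.48 Å long (bond order 0.02), S8-C3 is 2.70 Å long (0.11).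

At 98% of that stretch the path is not yet at its end: the energy there lies 10.8 kcal/mol above the minimum at the product end of the path. The calculation gives the step a 7.0 kcal/mol reaction energy in electronic energy between the minima at the two ends of the path at B3LYP-D3(BJ)/def2-SVP in the gas phase. For steps of this kind the more reliable ωB97M-V/def2-TZVP puts the reaction energy about 9 kcal/mol higher than B3LYP-D3(BJ)/def2-SVP does, which would make it about +16 kcal/mol for this step.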